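When `FC[C]Cl` turns into an alkene, how high is the barrier to each of the two alkenes, and how do their transition states differ?

Let us begin with the fork. Both paths start from one structure, `F[CH2:2][C:9][Cl:3]`. C2 carries the fluorine and two hydrogens, one of them H2, while C9 carries the chlorine and no hydrogen. On both paths the same atom moves: H2 goes from C2 to C9, so H2-C9 forms, H2-C2 breaks, and C2-C9 rises to a double bond. The fluorine stays on C2 and the chlorine stays on C9, and each carbon of the new double bond ends up with one hydrogen and one halogen. The paths differ by name, in the product they reach: the E-alkene path runs `F[CH2:2][C:9][Cl:3]>>F/[CH:2]=[CH:9]/[Cl:3]`, and the Z-alkene path runs `F[CH2:2][C:9][Cl:3]>>F/[CH:2]=[CH:9]\[Cl:3]`.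

That leaves three open questions. Where does H2 stand at each transition state? How high is each barrier? And in what do the two transition states differ?

Take the geometry of the saddle points. A migrating hydrogen has two distances to watch: the one to C2, where H2-C2 breaks, and the one to C9, where H2-C9 forms. The optimised structure on the E-alkene path has lengths of 1.36 Å for H2-C9 and 1.29 Å for H2-C2 at the E-alkene transition state. Setting those two distances against each other, H2-C2 at the E-alkene transition state, 1.29 Å, is shorter than H2-C9, 1.36 Å. Now the other path. Its saddle point has lengths of 1.41 Å for H2-C9 and 1.27 Å for H2-C2 at the Z-alkene transition state, and here too we can compare the pair: H2-C2 at the Z-alkene transition state, 1.27 Å, is shorter than H2-C9, 1.41 Å.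

Next come the energies. Energies are given in electronic energy at ωB97M-V/def2-TZVP//B3LYP-D3(BJ)/def2-SVP in the gas phase, unless something else is named, and a barrier is counted from the reactant at its lowest located minimum. With both paths starting from `FC[C]Cl`, going from the Z-alkene path to the E-alkene path raises the barrier in electronic energy above the reactant at its lowest located minimum at ωB97M-V/def2-TZVP//B3LYP-D3(BJ)/def2-SVP in the gas phase by 3.7 kcal/mol, from 8.9 kcal/mol to 12.6 kcal/mol. Setting the two against each other, the Z-alkene path is favoured over the E-alkene path, of the paths computed.

Where, then, do the two saddle points differ? Start with the new bond at C9: H2-C9 at the Z-alkene transition state, 1.41 Å, is longer than that bond at the E-alkene transition state, 1.36 Å. To say how far each bond has come, we turn from distances to bond orders, and by bond order is meant the Wiberg bond order in the IAO basis, at B3LYP-D3(BJ)/def2-SVP. In those terms, H2-C2 and H2-C9 are about equally far along at the Z-alkene transition state. Now for what the two paths share: the two paths are about the same in the H2-C2 distance, the share of its change in bond order that H2-C9 has made and the share of its change in bond order that H2-C2 has made, all at the transition state.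

What about the two products, once H2 has arrived on C9 and each alkene has relaxed? The reaction energy in electronic energy between the separate, relaxed molecules of the two sides at ωB97M-V/def2-TZVP//B3LYP-D3(BJ)/def2-SVP in the gas phase on the Z-alkene path, -55.7 kcal/mol, and that on the E-alkene path, -54.9 kcal/mol, are about the same.

Finally, we can look at the barriers on a second footing: the barrier in electronic energy above the reactant at its lowest located minimum at B3LYP-D3(BJ)/def2-SVP in the gas phase on the E-alkene path, 13.1 kcal/mol, is higher than that on the Z-alkene path, 8.7 kcal/mol.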